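Start with the groups that sit on and beside the reacting atoms in this step: `CO[c:2]1[cH:8][cH:4]oc(=O)[cH:1]1.C[C:6]#[C:5]C=O>>CO[C:2]1=[CH:8][C@H:4]2OC(=O)[C@@H:1]1[C:6](C)=[C:5]2C=O`. The step drawn here, read from left to right, is a Diels-Alder reaction of a 2-pyrone with an alkyne. Which atoms of the pyrone react? They are C1 and C4, and each carries one hydrogen. C1 stands beside the carbonyl carbon of the ring ester, and C4 stands beside the ring oxygen. You can walk from C1 to C4 round the ring by two paths. One runs through C2 and C8, the other through the carbonyl carbon and the ring oxygen. C2 carries the methoxy group and is bonded to C1; C8 carries one hydrogen and is bonded to C4. And the alkyne? Its reacting atoms are C6 and C5, the two carbons of the triple bond. C6 carries a methyl group, and C5 carries an aldehyde group.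

Which atom meets which? As drawn, C1 bonds to C6 and C4 bonds to C5, and these are the two new bonds, C1-C6 and C4-C5. The methyl-bearing carbon therefore ends up on the carbon beside the ester carbonyl, and the aldehyde-bearing carbon on the carbon beside the ring oxygen. What becomes of the bonds already there? C2-C8 rises to a double bond, C1-C2 and C8-C4 each drop to a single bond, and C6-C5 drops to a double bond.

What is new in the product, `CO[C:2]1=[CH:8][C@H:4]2OC(=O)[C@@H:1]1[C:6](C)=[C:5]2C=O`? It has a ring of six carbons, C1, C2, C8, C4, C5 and C6, and the ester link now spans it from C4 to C1. C1 and C4 each bear four single bonds, and each keeps its hydrogen.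

Electronic energies in the gas phase, barriers from the separated molecules; both levels on geometries from B3LYP-D3(BJ)/def2-SVP. Between B3LYP-D3(BJ)/def2-SVP and B3LYP-D3(BJ)/def2-TZVP this step's barrier moves by +3.0 kcal/mol: from 19.2 kcal/mol to 22.2 kcal/mol. That move has a median of +3.7 kcal/mol in its class (163 steps computed alike) and runs from +2.9 kcal/mol to +4.6 kcal/mol in eight of ten: this step lies inside that span. Add the class's median to a barrier at B3LYP-D3(BJ)/def2-SVP: in eight of ten or more of these steps the sum lay within 0.9 kcal/mol of the barrier at B3LYP-D3(BJ)/def2-TZVP; on a next step of the class allow for as much. This step's own sum, 22.9 kcal/mol, misses its barrier at B3LYP-D3(BJ)/def2-TZVP by 0.7 kcal/mol: within the allowance; with nothing added the two barriers lie 3.0 kcal/mol apart; this step is itself among the 163 steps counted.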